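`CC[C:7](C)=[C:3]=O.CC[C:4](C)=[C:2]=O`

Bonds first: find C7-C2, C3-C4, C7-C3 and C4-C2 in the reaction as drawn, `CC[C:7](C)=[C:3]=O.CC[C:4](C)=[C:2]=O>>CC[C@@:7]1(C)[C:3](=O)[C@@:4](C)(CC)[C:2]1=O`. As drawn, from left to right, this step is a [2+2] cycloaddition of two ketenes to a cyclobutane-1,3-dione. Which of these bonds are new? C7-C2 forms, and C3-C4 forms. And the other two? C7-C3 drops to a single bond, and C4-C2 drops to a single bond. Now look at the molecules. You have the same ketene twice, drawn with different labels. In one copy, C3 carries the oxygen by a double bond, and C7 carries a methyl group and an ethyl group. In the other copy, C2 carries the oxygen by a double bond, and C4 carries a methyl group and an ethyl group. What do you find in the product? C7, C3, C4 and C2 make a ring of four carbons, and you meet them in that order as you walk round it. C3 and C2 stand opposite each other as carbonyl carbons. What do the stereo marks in the drawing add? The product has a defined configuration at C7 and at C4. The geometries are those optimised in the gas phase, and a solvent model enters by single-point energies on them; the level is B3LYP-D3(BJ)/def2-SVP throughout, and the kind of energy is electronic; barriers are heights above the separated molecules. For this step the calculation gives a barrier of 14.5 kcal/mol in the gas phase and of 9.3 kcal/mol in a conductor-like polarizable continuum model of acetonitrile, a shift of -5.2 kcal/mol with the change of medium. Looking at all 45 counted steps of this class, the median shift of the barrier is -4.7 kcal/mol; eight of ten lie between -6.5 kcal/mol and -3.3 kcal/mol; this step belongs to those counted and lies within that span. Should a further step of the class come up, its barrier in the gas phase less 4.7 kcal/mol stands for the one in the conductor-like model of acetonitrile; the margin on that is 1.8 kcal/mol (so far does the span reach from its median); the margin is on the shift alone, not on how true the continuum model is. For the step at hand, 14.5 kcal/mol less 4.7 kcal/mol gives 9.8 kcal/mol; the barrier computed in the conductor-like model of acetonitrile is 9.3 kcal/mol, a distance of 0.5 kcal/mol, inside the margin; the barrier in the gas phase, left as it is, lies 5.2 kcal/mol from the value computed in the conductor-like model of acetonitrile.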